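`C[C:3](c1cc2cnccc2[nH]c1=O)=[O:8].[FeH2:5]<-1<-2(<-[P:6](CC[NH:1]2CC[P:2]1(C)C)(C)C)<-[C-]#[O+]`

The hydrogens H5a and H5b sit next to Fe5 in this step: `C[C:3](c1cc2cnccc2[nH]c1=O)=[O:8].[FeH2:5]<-1<-2(<-[P:6](CC[NH:1]2CC[P:2]1(C)C)(C)C)<-[C-]#[O+]>>C[C@@H:3](c1cc2cnccc2[nH]c1=O)[O-:8].[FeH+:5]<-1<-2(<-[C-]#[O+])<-[NH:1](CC[P:2]1(C)C)CC[P:6]2(C)C`. What happens here is the shift of a hydride from a pincer complex of iron to a carbonyl group, as far as the ion pair. At the start Fe5 holds carbon monoxide and an amine pincer with two dimethylphosphino arms. Both geometries and energies were obtained with the neural network potential OrbMol v2. The complex was taken as a singlet throughout. Ethylene chains link N1 to P2 and to P6, and N1, P2 and P6 are all bonded to Fe5. The partner is a ketone: C3 carries a methyl group and a fused ring system, in which a pyridine ring shares an edge with a ring amide, and O8 is bonded to C3. In the drawing C3-H5a forms while Fe5-H5a breaks. In the drawn end, C3 is a stereocentre bearing the former H5a, O8, the methyl group and the ring system, O8 is an alkoxide oxygen, and H5b remains on Fe5. Where does H5a finally sit? The drawing omits it, but at the end H5a is still held by Fe5 as well. What becomes of H1, the hydrogen on the amine? H1 stays on N1, and at the end it holds O8 in an ion pair, and its own move was not followed. How do the partners lie before H5a moves? At the start the two drawn molecules make up a single complex. No bond lengths are given for the start and the end, as too few were checked. What is the shape at the transition state, with H5a between Fe5 and C3? C3-H5a is 1.66 Å in the transition structure, and at the transition state Fe5-H5a comes to 1.66 Å. Has O8 already met H1 there? At the transition state O8···H1 is 1.76 Å, and at the transition state N1-H1 is 1.03 Å. At the transition state O8-C3 measures 1.25 Å. Fe5-N1 reads 2.07 Å at the transition state, and Fe5-P2 reads 2.18 Å in the transition state. Fe5-P6 is 2.18 Å at the saddle, and Fe5-H5b is 1.54 Å in the transition structure. OrbMol v2 aims to copy ωB97M-V/def2-TZVPD; a small network trained at this level on similar steps corrected its electronic energies. Electronic energies hold no zero-point energy, while a hydrogen moves in this step. Gas-phase electronic energy is meant, measured from the starting minimum. The forward path takes a climb of 5.6 kcal/mol to the saddle point. A single conformer and arrangement of the partners was followed, and a lower one may exist. The step ends 1.8 kcal/mol below its start, and the ion pair faces a return barrier of 7.4 kcal/mol. The remaining steps of the cycle were not calculated.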